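`Brc1ccc(S[C:1]([O:5][CH2:6][CH:7]=[CH2:2])=[S:4])cc1>>Brc1ccc(S[C:1](=[O:5])[S:4][CH2:2][CH:7]=[CH2:6])cc1`

`O=[N+]([O-])c1cccc(S[C:1]([O:5][CH2:6][CH:7]=[CH2:2])=[S:4])c1>>O=[N+]([O-])c1cccc(S[C:1](=[O:5])[S:4][CH2:2][CH:7]=[CH2:6])c1`

The two reactions drawn here belong to one class: read from left to right, each is a [3,3] rearrangement of an O-allylic thiono compound to the S-allylic thiolo compound, drawn as one step.

The one change between the two structures is a single group on the aryl ring: the 4-bromophenyl member carries a bromine para to the ring carbon bound to sulfur, and the 3-nitrophenyl member carries a nitro group meta to that carbon. Everything else in the two drawings is the same. Each starting material is a dithiocarbonate. Its central carbon, C1, has a double bond to the sulfur S4, a single bond to the oxygen O5, and a single bond to the sulfur that carries the aryl ring. O5 bears the allyl chain: C6 is the methylene carbon, C7 the middle carbon, and C2 the terminal alkene carbon.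

Six atoms take part in the ring of the rearrangement: C1, S4, C2, C7, C6 and O5. The new S4-C2 bond forms and O5-C6 breaks. C1-O5 rises to a double bond and S4-C1 drops to a single bond. Along the chain, C6-C7 rises to a double bond and C7-C2 drops to a single bond.

The changed group stands neither on an atom that gains or loses a bond nor next to one. The aryl sulfur is the neighbour of C1, and the bromine or nitro group sits out on the ring beyond it.

Each product is again a dithiocarbonate: C1 has a double bond to O5 and single bonds to two sulfurs. S4 carries the allyl chain through C2, with the alkene now between C6 and C7, and the other sulfur carries the substituted aryl ring.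

The geometries come from B3LYP-D3(BJ)/def2-SVP for both levels; a gap is called only where it is larger than 1.0 kcal/mol; the barriers are given in electronic energy, in the gas phase; for either member a barrier is the height above the reactant at its lowest located minimum.

At B3LYP-D3(BJ)/def2-SVP the calculation gives 26.4 kcal/mol for the 4-bromophenyl member and 24.1 kcal/mol for the 3-nitrophenyl member; the gap is 2.3 kcal/mol, and the lower barrier is the 3-nitrophenyl member's.

At ωB97M-V/def2-TZVP, the 4-bromophenyl member has a barrier of 31.0 kcal/mol and the 3-nitrophenyl member one of 28.3 kcal/mol; the gap is 2.7 kcal/mol, and the lower barrier is the 3-nitrophenyl member's.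

The barriers move by +4.6 kcal/mol for the 4-bromophenyl member and by +4.2 kcal/mol for the 3-nitrophenyl member between B3LYP-D3(BJ)/def2-SVP and ωB97M-V/def2-TZVP; the gap, the 3-nitrophenyl member's barrier less the 4-bromophenyl member's, goes from -2.3 kcal/mol to -2.7 kcal/mol: a move of 0.4 kcal/mol.

With 143 pairs of 121 reactions of this class counted, barriers move by 5.1 kcal/mol in the median, gaps by 0.4 kcal/mol, each taken without its sign; in eight of ten pairs the gap moves by 0.8 kcal/mol at most; counted over the 79 pairs whose gap is called at B3LYP-D3(BJ)/def2-SVP: the same order at ωB97M-V/def2-TZVP in 68, the other order in none, too close to call in 11; the count takes in this pair too.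

Where a further pair of the class comes in, the gap at ωB97M-V/def2-TZVP is estimated as the gap at B3LYP-D3(BJ)/def2-SVP, plus or minus 0.8 kcal/mol in eight cases of ten; the barriers themselves move at least twice as far: 5.1 kcal/mol in the median against 0.4 kcal/mol; these numbers leave aside how near either level comes to the truth.

Worked on this pair: a move of 0.4 kcal/mol, within the allowance of 0.8 kcal/mol; the pair's order holds: the 3-nitrophenyl member has the lower barrier at B3LYP-D3(BJ)/def2-SVP and at ωB97M-V/def2-TZVP.

How often such an estimate holds was counted on some computed cases of the class; for further cases it may hold less often.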